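The step, drawn as `CC(=O)N(C)C[CH2:5][C:2](=O)[CH:4]=[N+:7]=[N-:8]>>CC(=O)N(C)C[CH2:5][CH:4]=[C:2]=O.[N:7]#[N:8]`, has the carbonyl carbon C2 at its centre, bonded to its oxygen, to the methylene carbon C5 and to the diazo carbon C4. As drawn, from left to right, this step is a Wolff rearrangement. The reactant `CC(=O)N(C)C[CH2:5][C:2](=O)[CH:4]=[N+:7]=[N-:8]` is a diazo ketone. C4 carries one hydrogen and the diazo unit, in which N7 bears the positive formal charge, N8 bears the negative one, and a double bond joins the two. C5 is linked through a second methylene group to an amide nitrogen that also carries a methyl group and an acetyl group. The product side holds two separate molecules. One is the ketene `CC(=O)N(C)C[CH2:5][CH:4]=[C:2]=O`, in which C2 is doubly bonded to its oxygen. The other is dinitrogen, `[N:7]#[N:8]`, with N7 and N8 joined by a triple bond and free of formal charges. C4-N7 breaks, and N7 departs with N8. C5-C2 breaks as well, and C5 passes from C2 to C4, where C5-C4 is the new bond. C2-C4 rises to a double bond. All energies are electronic energies in the gas phase; by reaction energy is meant the difference between the separate, relaxed molecules of the two sides; the geometries come from B3LYP-D3(BJ)/def2-SVP and stay the same at both levels. This step's reaction energy reads -21.7 kcal/mol at B3LYP/def2-SVP and -20.4 kcal/mol at B3LYP-D3(BJ)/def2-SVP: a shift of +1.3 kcal/mol. Over 110 counted steps of this class, the median shift is +3.0 kcal/mol, with eight of ten between +2.1 kcal/mol and +3.8 kcal/mol; this step is among those counted and lies under that span. For a further step of this class, the class's rule gives that step's reaction energy at B3LYP-D3(BJ)/def2-SVP as the one at B3LYP/def2-SVP plus 3.0 kcal/mol, with a margin of 0.9 kcal/mol, that span's farthest reach from its median; that margin is on the change of level alone. Worked on this step, -21.7 kcal/mol plus 3.0 kcal/mol makes -18.7 kcal/mol; the calculation at B3LYP-D3(BJ)/def2-SVP has -20.4 kcal/mol, a gap of 1.7 kcal/mol, outside the margin; taken over unchanged, the value at B3LYP/def2-SVP would lie 1.3 kcal/mol from the one at B3LYP-D3(BJ)/def2-SVP: closer than the rule's estimate. B3LYP-D3(BJ)/def2-SVP puts this step's reaction energy too high: on the same geometries ωB97M-V/def2-TZVP gives -31.1 kcal/mol.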